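I start with what the forecaster could see. It had the drawn structures, the list of bonds that change, the method and the medium. It had no energy, no distance, no bond order. I put myself in the same seat and read the structures.

The reactant is `CCCCC(=O)C=O`. I write it again with labels: `C[CH2:5][CH2:6][CH2:7][C:1](=O)C=O`. C1 is a carbonyl carbon. It carries the aldehyde group on one side and the chain on the other side. The chain runs from C1 to C7, then to C6, then to C5, and it ends in a methyl group. The products are `[CH2:7]=[CH2:6]` and `C[CH2:5][C:1](=O)C=O`. I compare the two sides. The two middle carbons of the chain leave as ethylene. C7-C1 breaks. C6-C5 breaks. C5-C1 forms. C7-C6 rises to a double bond. The reacting atoms C1, C7, C6 and C5 form a ring of four atoms at the transition state. That much is plain reading, and I commit to it.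

Now the forecaster's line of thought. The forecaster pictured a closed loop of electrons built from sigma bonds alone. It reasoned that no pi system would help such a shift. The forecaster judged the four-centre arrangement to be electronically unfavourable. It thought that the neighbouring dicarbonyl would offer the migrating carbon next to no stabilisation. It thought the same of the terminal methyl group. The barrier should then be very high, of the kind that a plain homolysis next to a carbonyl carbon would cost.

Then the geometry. The forecaster expected all three forming and breaking bonds to stand near the middle of their change. It reasoned that C6-C5 is an ordinary alkyl link and should be stretched accordingly. It reasoned that C7-C1 would be the weaker bond, since its cleavage should leave a stabilised acyl fragment. C7-C1 should therefore be the longer of the two breaking bonds at the saddle point. With making and breaking equally advanced, the transition state was expected to lie in the middle of the path.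

Now the calculation, one item at a time. I take the distances at the outset. The optimised reactant has C7-C1 at 1.51 Å at the reactant end of the path and C6-C5 at 1.53 Å. I move to the saddle point and ask how long the bond at the carbonyl carbon has become. The optimised structure there has C7-C1 at 1.73 Å at the transition state. The forecast of 2.30 Å for C7-C1 is 0.57 Å longer than the calculated value. Next the alkyl link, where I find C6-C5 at 2.49 Å. On this second distance, the forecast of 2.20 Å for C6-C5 is 0.29 Å shorter than the calculated value. The guess that C7-C1 would be the longer breaking bond does not hold. The new bond is still open, with C5-C1 at 2.03 Å.

How does the saddle point move? The vibrational analysis shows a single imaginary frequency of 671i cm-1.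

Now the height. A word on conventions: what follows is electronic energy at M06-2X/def2-TZVP on geometries from B3LYP-D3(BJ)/def2-SVP in the gas phase wherever nothing else is named, with each barrier counted from the minimum at the reactant end of the path. The climb comes out as a barrier of 90.9 kcal/mol in electronic energy above the minimum at the reactant end of the path at M06-2X/def2-TZVP//B3LYP-D3(BJ)/def2-SVP in the gas phase. For the height, then: the blind forecast of 82.0 kcal/mol for the barrier in electronic energy above the minimum at the reactant end of the path at M06-2X/def2-TZVP//B3LYP-D3(BJ)/def2-SVP in the gas phase lies 8.9 kcal/mol under the calculated value.

One question is left. Where on the path does this saddle point stand? I need bond orders for that, and the bond orders are of Wiberg's kind, in the IAO basis and the charges are IAO charges, at B3LYP-D3(BJ)/def2-SVP. I go through the bonds one by one. C6-C5 stands at 81% of its change in bond order at the transition state. C5-C1 stands at 48% of its change in bond order. C7-C1 stands at 38% of its change in bond order. The forecaster expected each of these bonds to stand near the middle of its change, but C6-C5 is further along than that. As a mean, the three forming and breaking bonds have made 56% of their change in bond order on average. The blind forecast that the transition state would be central holds: this is a central transition state.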